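Let us begin with what the drawing tells us, before any energy goes on the board. We put up the bromo member as a whole reaction: `Br[C:1]([CH:6]=[CH2:3])=[CH2:2].Fc1cc(F)cc(C[CH:8]=[O:9])c1>>Fc1cc(F)cc(C[C@@H:8]2[CH2:3][CH:6]=[C:1](Br)[CH2:2][O:9]2)c1`. On the left stands the diene `[CH2:3]=[CH:6][C:1](=[CH2:2])Br`. C2 and C3 are its two methylene ends, C1 carries the bromine atom, and C6 carries one hydrogen. Beside it stands the aldehyde `[O:9]=[CH:8]Cc1cc(F)cc(F)c1`. Its C8 is the carbonyl carbon, O9 is the carbonyl oxygen, and C8 bears a methylene group that leads to a benzene ring with two fluorine atoms.

Two bonds form, C3-C8 and C2-O9, and in the product `Fc1cc(F)cc(C[C@@H:8]2[CH2:3][CH:6]=[C:1](Br)[CH2:2][O:9]2)c1` a ring of six atoms closes: C1, C2, O9, C8, C3 and C6. C6-C1 rises to a double bond. C3-C6 drops to a single bond, C1-C2 drops to a single bond, and C8-O9 drops to a single bond. At the transition state the reacting atoms form a ring of six atoms in each of the five members.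

Now, what differs? The aldehyde stays as drawn, and the diene changes at one place, the group on C1. Next to the bromo diene we draw `[CH2:3]=[CH:6][C:1](=[CH2:2])C` with a methyl group, `[CH2:3]=[CH:6][C:1](=[CH2:2])F` with a fluorine atom, `[CH2:3]=[CH:6][C:1](=[CH2:2])C=O` with a formyl group and `[CH2:3]=[CH:6][C:1](=[CH2:2])C(F)(F)F` with a trifluoromethyl group. That group sits directly on C1, one bond from C2, the atom that takes up O9, and two bonds from C3, the atom that takes up C8. We can sort the members as drawn. In the bromo and fluoro members a halogen atom is bonded to C1. In the methyl, formyl and trifluoromethyl members a carbon atom is bonded to C1, and the formyl group brings a carbonyl of its own.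

Three questions go on the board. How high is each barrier? Which quantity changes along with it? Where do the two new bonds stand at the transition state?

We start with the climb, and one convention comes with it: unless the sentence names something else, read every energy as electronic energy at ωB97M-V/def2-TZVP on geometries from B3LYP-D3(BJ)/def2-SVP in the gas phase and every barrier as measured from the separated molecules. The members are compared by their exo transition states, and the endo ones are left out. The five members line up in rising order of the barrier in electronic energy above the separated molecules at ωB97M-V/def2-TZVP//B3LYP-D3(BJ)/def2-SVP in the gas phase: the formyl member, 20.6 kcal/mol; the trifluoromethyl member, 22.7 kcal/mol; the bromo member, 25.4 kcal/mol, and the methyl member, 25.7 kcal/mol, about the same; the fluoro member, 27.7 kcal/mol. Between them lies a range of 7.1 kcal/mol between the lowest and the highest value of the barrier in electronic energy above the separated molecules at ωB97M-V/def2-TZVP//B3LYP-D3(BJ)/def2-SVP in the gas phase in the series.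

Let us look next at the two sides of the whole reaction. The calculation ranks the members in rising order of the reaction energy in electronic energy between the separate, relaxed molecules of the two sides at ωB97M-V/def2-TZVP//B3LYP-D3(BJ)/def2-SVP in the gas phase: the formyl member, -33.0 kcal/mol; the trifluoromethyl member, -31.6 kcal/mol; the bromo member, -30.2 kcal/mol, and the methyl member, -30.0 kcal/mol, about the same; the fluoro member, -27.7 kcal/mol. Does the reaction energy go along with the barrier here?

Among the five members, in every pair that differs in both, the lower barrier in electronic energy above the separated molecules at ωB97M-V/def2-TZVP//B3LYP-D3(BJ)/def2-SVP in the gas phase goes with the lower reaction energy between the separate, relaxed molecules of the two sides.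

Next come the two new bonds at the saddle point. The optimised structures have 2.06 Å for C3-C8 and 2.02 Å for C2-O9 at the transition state of the bromo member, 2.05 Å for C3-C8 and 2.07 Å for C2-O9 at the transition state of the methyl member and 2.02 Å for C3-C8 and 2.05 Å for C2-O9 at the transition state of the fluoro member. Next to them we write 2.11 Å for C3-C8 and 1.97 Å for C2-O9 at the transition state of the formyl member and 2.09 Å for C3-C8 and 1.99 Å for C2-O9 at the transition state of the trifluoromethyl member. Does the C2-O9 distance at the transition state go along with the barrier?

Among the five members, in every pair that differs in both, the lower barrier in electronic energy above the separated molecules at ωB97M-V/def2-TZVP//B3LYP-D3(BJ)/def2-SVP in the gas phase goes with the shorter C2-O9 distance at the transition state; in four further pairs the barrier differs though that distance does not.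

The next quantity is the charge on C2, and the bond orders are of Wiberg's kind, in the IAO basis and the charges are IAO charges, at B3LYP-D3(BJ)/def2-SVP. Along the path, the transition state is central in all five members. In the computed saddle points we find C2 with a charge of -0.13 e at the transition state of the bromo member, C2 with a charge of -0.13 e at the transition state of the methyl member and C2 with a charge of -0.17 e at the transition state of the fluoro member. Beside them stand C2 with a charge of -0.10 e at the transition state of the formyl member and C2 with a charge of -0.11 e at the transition state of the trifluoromethyl member. Does the charge on C2 go along with the barrier?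

Among the five members, in every pair that differs in both, the lower barrier in electronic energy above the separated molecules at ωB97M-V/def2-TZVP//B3LYP-D3(BJ)/def2-SVP in the gas phase goes with the less negative charge on C2 at the transition state; in three further pairs the barrier differs though that charge does not.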